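`O=[C:8](OC[C:2](O)=[O:3])[OH:4]`

The bonds to be made and broken in this step run between C2, C8, O3 and O4: `O=[C:8](OC[C:2](O)=[O:3])[OH:4]>>O=[C:8]1OC[C:2](O)([OH:4])[O:3]1`. Two carbon-oxygen bonds form, a carbon-oxygen bond breaks and a carbon-oxygen double bond becomes a single bond: this step and the other members of its class, steps that start from one molecule, taken from two public data sets and computed anew, share this pattern of bonds. The class takes in which changing bonds share an atom and leaves out all else in a structure; in size the members go up to 10 non-hydrogen atoms. The starting molecule is one open chain with a carboxylic acid at one end and a half ester of carbonic acid at the other. C2 is the acid carbon: it carries the carbonyl oxygen O3, a hydroxyl group and the methylene carbon. C8 is the carbonate carbon: it carries the hydroxyl oxygen O4, a carbonyl oxygen and the chain oxygen that leads to the methylene carbon. One methylene carbon and one oxygen separate C2 from C8. In the step, O4 passes with its hydrogen from C8 to C2: C8-O4 breaks and C2-O4 forms. C2-O3 drops to a single bond, and O3 bonds to C8 through the new bond C8-O3. At the saddle point the reacting atoms C2, O3, C8 and O4 form a ring of four atoms. The product is a five-membered cyclic carbonate, with O3 as the ring oxygen between C2 and C8; C2 now bears two hydroxyl groups. On geometries from B3LYP-D3(BJ)/def2-SVP throughout: electronic energies in the gas phase, with barriers from the minimum at the reactant end of the path. 64.6 kcal/mol at B3LYP/def2-SVP, 63.8 kcal/mol at B3LYP-D3(BJ)/def2-SVP: this step's barrier moves by -0.8 kcal/mol between the two. The 72 steps of its class computed alike show -0.2 kcal/mol in the median for that change, eight of ten between -0.8 kcal/mol and +0.4 kcal/mol: this step lies at the lower edge of that span. A small median move, -0.2 kcal/mol: the allowance is what to mind; what carries over to a next step computed alike is the barrier at B3LYP/def2-SVP plus the class's median, with an allowance of 0.6 kcal/mol, as an estimate of the barrier at B3LYP-D3(BJ)/def2-SVP: it held in eight of ten or more of these steps. This step's own two misses: 0.8 kcal/mol with nothing added, 0.6 kcal/mol with the median added (64.4 kcal/mol against 63.8 kcal/mol); the second is within the allowance. The 72 steps counted include this step.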